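Read the two reactants as drawn. In `C[CH:9]=[O:3]` the carbonyl carbon C9 carries a methyl group and a hydrogen and is double-bonded to O3. In `C=[N:8][C:2](C)(C)C` the nitrogen N8 is double-bonded to a methylene group and single-bonded to C2, the central carbon of a tert-butyl group with three methyl groups on it. The product `C=[N:8][CH:9](C)[O:3][C:2](C)(C)C` has the aldehyde unit sitting between N8 and C2. Two bonds form, N8-C9 and C2-O3. One bond, C2-N8, breaks. C9-O3 drops to a single bond. The four reacting atoms N8, C9, O3 and C2 make up a four-membered ring at the transition state.

What would one expect from the structures alone? The forecaster reasoned that the nitrogen lone pair attacks C9 and that the tert-butyl group shifts from nitrogen to oxygen. It reasoned that the oxygen could take up the tertiary carbon only after nitrogen has added, so N8-C9 should be close to a normal single bond at the saddle point. The forecaster pictured the tert-butyl carbon as cation-like between N8 and O3, so C2-O3 should remain very long there. The forecaster expected a costly exchange, since charge separation without solvent or catalyst and a four-membered ring should both count against it. It thought that the ability of the tert-butyl group to carry positive charge would ease the cost somewhat.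

The energies are electronic energies at B3LYP-D3/TZVP in the gas phase, each side as the set optimised it, each molecule on its own: the energies and the saddle point come from the RGD1 data set, which assigned the saddle point to this reaction with a trained classifier and reports no path followed from it at a DFT level. Ours are the bond orders (Wiberg, IAO basis) and the IAO charges, at B3LYP-D3(BJ)/def2-SVP on the set's geometries.

The optimised saddle point has N8-C9 at 1.50 Å and C2-O3 at 2.46 Å and C2-N8 at 2.35 Å at the transition state. For the nitrogen-carbon contact, the forecast of 1.50 Å for N8-C9 is exactly the calculated value and counts as a hit. The forecast of 2.40 Å for C2-O3 is 0.06 Å shorter than the calculated value and counts as a hit.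

How far has each bond come? In terms of bond order, N8-C9 stands at 88% of its change in bond order, and C2-O3 stands at 31% of its change in bond order. The breaking bond has its own share: C2-N8 stands at 73% of its change in bond order. Comparing the two forming bonds: the blind forecast that N8-C9 would be further along than C2-O3 at the transition state holds: at the transition state, N8-C9 is further along than C2-O3. Around the tert-butyl carbon, at the transition state, C2-O3 is less advanced than C2-N8. The former carbonyl bond shows a C9-O3 bond order of 1.15 at the transition state. Over the whole ring, the three forming and breaking bonds have made 64% of their change in bond order on average, and the saddle point is late.

How high is the climb? The calculation gives a barrier of 57.1 kcal/mol above the separate reactants. As to that height, the blind forecast of 60.0 kcal/mol for the barrier lies 2.9 kcal/mol over the calculated value. The two sides differ by a -9.5 kcal/mol reaction energy. The way back faces a 66.6 kcal/mol reverse barrier above the product.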